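As drawn in `[CH:3]#[N+:8][NH-:1].CCN(C)[C:6]#[N:2]>>CCN(C)[c:6]1[nH:1][n:8][cH:3][n:2]1`, C3 and N1 each carry one hydrogen, C6 carries an amino nitrogen bearing an ethyl and a methyl group, and N2 carries nothing beyond its bond to C6.

The step drawn here, read from left to right, is a 1,3-dipolar cycloaddition of a nitrile imine to a nitrile.

The left partner is a chain of three atoms, C3, N8 and N1, with a formal plus on N8 and a formal minus on N1. The right partner is a cyanamide: the cyano group, C6 and N2, sits on that amino nitrogen. The product is one neutral molecule, a triazole, a five-membered ring of three nitrogens and two carbons that runs C6, N1, N8, C3, N2 and back to C6. Two bonds form: C3-N2 and N1-C6, each joining an end of the chain to an end of the cyano group. C3-N8 and N2-C6 are triple bonds on the left; in the ring, written with localised bonds, each is a double bond.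

By reaction energy is meant the difference between the separate, relaxed molecules of the two sides; the comparison is of electronic energies in the gas phase; one set of geometries, optimised at B3LYP-D3(BJ)/def2-SVP, serves both levels.

For this step the calculation gives a reaction energy of -81.6 kcal/mol at B3LYP/def2-SVP and of -86.2 kcal/mol at B3LYP-D3(BJ)/def2-SVP: a shift of -4.6 kcal/mol.

For this class (63 counted steps), shifts run from -7.2 kcal/mol to -4.5 kcal/mol in eight cases of ten, with a median of -6.2 kcal/mol; among those counted, this step lies inside that span.

With a further step of this class in hand, its reaction energy at B3LYP/def2-SVP less 6.2 kcal/mol stands for the one at B3LYP-D3(BJ)/def2-SVP, give or take 1.7 kcal/mol (how far the span above reaches from its median); that margin is on the change of level alone.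

This step by the rule: -81.6 kcal/mol less 6.2 kcal/mol comes to -87.8 kcal/mol; the value computed at B3LYP-D3(BJ)/def2-SVP is -86.2 kcal/mol; 1.6 kcal/mol apart, inside the margin.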